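Study note on one step. The forecaster could see the structures and the bonds that change, and it could see no number from the calculation. The drawing in front of it: `c1(-c2c(ncnc2N)N[c:4]2[cH:5][cH:6]c(c(c2)Cl)Oc2ccc(nc2)C)occ(n1)CNC(=O)C=C.[CH3:7]>>c1(coc(n1)-c1c(N)ncnc1N[C:4]1[C@@H:5]([CH:6]C(=C(Cl)C=1)Oc1cnc(cc1)C)[CH3:7])CNC(=O)C=C`.

What happens here is an attack of a small carbon radical at a ring carbon of a six-membered aromatic ring.

Reading the drawing: C5-C7 forms between the methyl carbon C7 and the ring carbon C5. C5 carries a hydrogen and stands next to C4, the ring carbon bonded to the amine nitrogen. C5-C6 and C4-C5 belong to the aromatic ring in the reactant, and both are drawn as single bonds in the product.

The forecaster pictured C5 changing from a flat carbon to a tetrahedral one. It reasoned that the ring would give up aromatic stabilisation in exchange for the new sigma bond. The forecaster argued that a barrier should remain because the ring would have to be disrupted before much of the new bond had formed. It reasoned that attack at C5 would spread the unpaired electron over C4, C6 and the chlorine-bearing carbon. The nitrogen lone pair should stabilise that spin directly, and the chlorine should add a little further delocalisation. Polar effects were expected to be small for a methyl radical. The forecaster expected spin stabilisation to lower the barrier only slightly relative to plain benzene. It also expected dispersion attraction between the methyl radical and this large molecule to bring a small further reduction. The forecaster expected an early transition state with the forming bond long. It judged that nothing in this molecule should shift that distance much.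

Now the calculation. Before any energy: gas-phase electronic energy is meant, measured from the separated molecules. A neural network potential named OrbMol v2 produced the energies and geometries.

The step comes out with a -20.9 kcal/mol reaction energy, between the separate, relaxed molecules of the two sides. The climb to the saddle point comes to a barrier of 7.3 kcal/mol. The blind guess of 7.5 kcal/mol for the barrier came out 0.2 kcal/mol too high. The barrier comes from one starting conformer.

On to the geometry, beginning with the ring bonds at C5: C5-C6 measuring 1.39 Å at the path's reactant end and C4-C5 measuring 1.39 Å at the reactant end. Beside these stand C5-C6 measuring 1.41 Å in the transition structure and C4-C5 measuring 1.41 Å at the saddle. Then come C5-C6 measuring 1.50 Å at the path's product end, C4-C5 measuring 1.50 Å in the path's last minimum and C5-C7 measuring 1.54 Å at the product end of the path. One distance remains: C5-C7 measuring 2.21 Å at the transition state. The forecast of 2.30 Å for C5-C7 proved 0.09 Å too long. The potential stands in for ωB97M-V in def2-TZVPD. One shift fitted to DFT on like steps raised the energy of the separated reactants by four tenths of a kcal/mol.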